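What has to be known before a barrier means anything? Start with the drawing: `CC/[CH:6]=[N+:1](/C)[O-:7].FC(F)(F)[N:4]=[CH2:2]>>CC[C@H:6]1[N:1](C)[O:7][N:4](C(F)(F)F)[CH2:2]1`. C6 carries an ethyl group and one hydrogen and is double-bonded to N1; N1 carries a methyl group and O7, with the positive charge on N1 and the negative charge on O7. In the other partner, N4 carries the trifluoromethyl group and is double-bonded to C2, a methylene end. The step drawn here, read from left to right, is a 1,3-dipolar cycloaddition of a nitrone to an imine. This way round is one of two ways in which these two partners could add; calculation alone does not settle which way such partners take in an experiment.

The new bonds are C6-C2 and O7-N4. C6-N1 drops to a single bond, and C2-N4 drops to a single bond. The product is a five-membered ring. The saddle point between the two ends has the exo shape.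

Now the sceptic's questions. How high is that saddle point? Counted from what? Does its height survive a change of method on the same structures? And where does the path end?

Any answer needs its terms stated: energies are given in electronic energy at ωB97M-V/def2-TZVP//B3LYP-D3(BJ)/def2-SVP in the gas phase and a barrier is counted from the separated molecules, unless something else is named. For the two partners starting apart, the calculation finds a barrier that comes to 16.5 kcal/mol in electronic energy above the separated molecules at ωB97M-V/def2-TZVP//B3LYP-D3(BJ)/def2-SVP in the gas phase. But is apart the right place to start? The two partners also form a complex, a minimum of its own at the reactant end of the path. The same saddle point then shows a barrier that comes to 20.1 kcal/mol in electronic energy above the complex of the two partners at ωB97M-V/def2-TZVP//B3LYP-D3(BJ)/def2-SVP in the gas phase.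

How far apart do the two zeros lie at the level that supplied the geometries? Counted from the complex of the two partners the barrier in electronic energy at B3LYP-D3(BJ)/def2-SVP in the gas phase is 6.4 kcal/mol higher than counted from the separated molecules. One caution: in a basis of this size each partner borrows the other's basis functions once the two are close, which lowers the complex and the transition state by a few kcal/mol against the separated molecules (basis-set superposition).

Is the barrier a property of the structures alone, or of the method too? Keep the structures fixed and change the method. Level after level on the same structures (the saddle point and the minima on both sides, from B3LYP-D3(BJ)/def2-SVP), the barrier in electronic energy above the separated molecules in the gas phase reads 9.4 kcal/mol at B3LYP-D3(BJ)/def2-SVP, 9.3 kcal/mol at B3LYP-D3(BJ)/6-31G(d), 18.0 kcal/mol at M06-2X/def2-TZVP and 16.5 kcal/mol at ωB97M-V/def2-TZVP. What does each change amount to, taken against the geometry's own level? From B3LYP-D3(BJ)/def2-SVP to B3LYP-D3(BJ)/6-31G(d)//B3LYP-D3(BJ)/def2-SVP the barrier, counted from the separated molecules, moves by 0.1 kcal/mol: the two values count as about the same; both barriers are in electronic energy in the gas phase. From B3LYP-D3(BJ)/def2-SVP to M06-2X/def2-TZVP//B3LYP-D3(BJ)/def2-SVP the barrier, counted from the separated molecules, rises by 8.6 kcal/mol; both barriers are in electronic energy in the gas phase.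

And where does the path end, once the ring has closed? The path ends with a reaction energy of 8.0 kcal/mol in electronic energy between the minima at the two ends of the path at B3LYP-D3(BJ)/def2-SVP in the gas phase. The same path carries a reaction energy of 3.5 kcal/mol in electronic energy between the minima at the two ends of the path at ωB97M-V/def2-TZVP//B3LYP-D3(BJ)/def2-SVP in the gas phase.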